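The bonds that have to be made and broken between the labelled atoms can be read from the reaction as drawn: `c1ccc(O[C:1]([CH:6]=[C:4]=[O:9])=[O:10])cc1.C[C:2]#[C:5]C>>C[c:2]1[o:10][c:1](Oc2ccccc2)[cH:6][c:4](=[O:9])[c:5]1C`. The step drawn here, read from left to right, is a [4+2] cycloaddition of an alpha-oxoketene with an alkyne to a 4H-pyran-4-one.

One molecule is a short open chain with a phenyl ester at one end and a ketene at the other. C6 bears one hydrogen and links C1 with C4. C1 is the ester carbon: it carries the doubly bonded oxygen O10 and a phenoxy group, whose oxygen ties it to an unsubstituted benzene ring. C4 is the ketene carbon: it is doubly bonded to C6 and to O9, and it bears nothing else. The other molecule is a symmetrical alkyne: C2 and C5 are joined by a triple bond, and each of them carries one methyl group.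

Two bonds form, and each joins one molecule to the other. O10-C2 ties the ester oxygen to one alkyne carbon, and C4-C5 ties the ketene carbon to the other alkyne carbon. No bond breaks as drawn, and no atom leaves. The remaining changes are changes of bond order. O10-C1 drops to a single bond, and C6-C4 drops to a single bond. C1-C6 rises to a double bond. C2-C5, a triple bond in the alkyne, is a double bond in the product.

The product holds one new six-membered ring with a single oxygen in it. O10 is now the ring oxygen, bonded to C1 and C2. C4 is a ring carbonyl carbon that bears O9 and is bonded to C5.

In this class two molecules meet at the saddle point; level, geometries and harmonic frequencies: B3LYP-D3(BJ)/def2-SVP; ideal gases, 298.15 K, 1 atm each; barriers count from the separated molecules. Added here are the changes in zero-point energy and thermal enthalpy and the entropy term, which is minus the temperature times the change in entropy. The barrier goes from 14.8 kcal/mol in electronic energy to 29.2 kcal/mol in free energy: by +14.4 kcal/mol. By itself the entropy term is +14.0 kcal/mol: two molecules that moved freely are one unit at the saddle point, and that motion is now vibration. Over 239 counted reactions of the class: a median of +12.7 kcal/mol, +11.4 kcal/mol to +13.9 kcal/mol for four in five; here it lies over that range. For a further reaction of the class: its electronic barrier plus 12.7 kcal/mol, margin 1.3 kcal/mol: enough in at least four of five counted reactions. This reaction's own sum, 27.5 kcal/mol, misses the computed 29.2 kcal/mol by 1.7 kcal/mol: outside the margin. With the geometries unchanged, a better level, ωB97M-V/def2-TZVP, gives this step an electronic barrier of 22.5 kcal/mol.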